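Which bonds have to be made and broken, named by their atom labels, in `[H]/N=[C:3](\C)[CH2:2][NH:6][N:1](C)C>>[NH:6]=[CH2:2].[H]/N=[C:3](\C)[N:1](C)C`? A carbon-nitrogen bond forms, a carbon-carbon bond breaks, a nitrogen-nitrogen bond breaks and a carbon-nitrogen single bond becomes a double bond: this pattern the step shares with the other members of its class, steps that start from one molecule, all from a public data set, all recomputed at one level. For the class it counts which bonds change and which of them share an atom, nothing else in the molecule; no member has more than 9 non-hydrogen atoms. The reactant is a hydrazine that carries an imine in its side chain. N1 bears two methyl groups and is joined to N6 by the nitrogen-nitrogen single bond. N6 bears one hydrogen and is joined to the methylene carbon C2. C2 bears two hydrogens and links N6 to C3. C3 is the imine carbon: it bears a methyl group and a double bond to a nitrogen that carries one hydrogen. N1 and C3 have no bond between them in the reactant, and N6 and C2 separate them along the chain. Between the labelled atoms, N1-C3 forms, C2-C3 breaks, N1-N6 breaks, and C2-N6 rises to a double bond. At the saddle point, N1, N6, C2 and C3 are the reacting atoms of a ring of four atoms. The products are two molecules. One is methanimine, with two hydrogens on C2 and one on N6. The other is an amidine, in which C3 now bears the dimethylamino group through the new N1-C3 bond. The two barriers are taken from the minimum at the reactant end of the path; one level serves throughout, B3LYP-D3(BJ)/def2-SVP, for geometries and harmonic frequencies too; free energies are for an ideal gas at 1 atm, 298.15 K; in this class one molecule passes through the saddle point. Three terms lead from the electronic barrier to the free energy of activation: zero-point energy, thermal enthalpy, and minus the temperature times the entropy, each as a change. In free energy the barrier of this step reads 69.6 kcal/mol, in electronic energy 70.3 kcal/mol: they differ by the correction, -0.7 kcal/mol. The class is counted over 55 steps: their median correction is -2.7 kcal/mol, and four in five of them fall between -4.3 kcal/mol and -1.0 kcal/mol; the step told here lies over that range. For a further step of the class: its electronic barrier less 2.7 kcal/mol, margin 1.7 kcal/mol: enough in at least four of five counted steps. Here: 67.6 kcal/mol with the median correction, 69.6 kcal/mol by the calculation: 2.0 kcal/mol apart, outside the margin.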